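The reactant `C[C@H:8]1O[C@H:3]1[C@@:7](C)(N)[OH:5]` is an epoxide. Its three-membered ring holds C3, C8 and an oxygen atom; C8 bears a methyl group and a hydrogen, and C3 bears a hydrogen and the side-chain carbon C7. On C7 sit a methyl group, an amino group and a hydroxyl group whose oxygen is O5, so one carbon next to the ring holds both nitrogen and oxygen. The whole reaction is `C[C@H:8]1O[C@H:3]1[C@@:7](C)(N)[OH:5]>>C[C@H:8]1O[C@@H:3]([OH:5])[C@:7]1(C)N`. In this step a carbon-carbon bond forms, a carbon-oxygen bond forms, a carbon-carbon bond breaks and a carbon-oxygen bond breaks; the steps of its class, steps that start from one molecule, taken from two public data sets and computed anew, all share this pattern of bonds between the same elements. Membership goes by the changing bonds and by which of them share an atom, not by what else the molecule bears; the largest member has 10 non-hydrogen atoms. Four atoms carry every change: C3, C7, C8 and O5. At C3, C3-C8 breaks, the carbon-carbon bond of the three-membered ring, and C3-O5 forms, which moves the hydroxyl group onto C3. At C7, C7-O5 breaks, which leaves C7 with no oxygen, and C7-C8 forms, joining C7 to the methyl-bearing carbon C8. At the saddle point these reacting atoms make up a ring of four. The product `C[C@H:8]1O[C@@H:3]([OH:5])[C@:7]1(C)N` is an oxetane, with a new four-membered ring of the oxygen, C3, C7 and C8. C3 now bears a hydrogen, the hydroxyl group and the ring oxygen, two oxygens on one carbon; C7 bears its methyl and amino groups and is bonded to both C3 and C8; C8 bears its methyl group, a hydrogen and the ring oxygen. One level throughout, B3LYP-D3(BJ)/def2-SVP, geometries and harmonic frequencies included; 298.15 K, an ideal gas at 1 atm; in this class one molecule passes through the saddle point; each barrier is taken from the minimum at the reactant end of the path. From electronic to Gibbs free energy a barrier adds three changes: zero-point energy, thermal enthalpy, and entropy times minus the temperature. In free energy the barrier of this step reads 74.0 kcal/mol, in electronic energy 77.8 kcal/mol: they differ by the correction, -3.8 kcal/mol. By itself the entropy term is -0.5 kcal/mol: on one molecule's way to the saddle point, translation and nearly all rotation stay as they were. Over 92 counted steps of the class: a median correction of -4.9 kcal/mol, -6.5 kcal/mol to -2.4 kcal/mol for four in five; this step's correction lies inside that range. With 4.9 kcal/mol taken off, the electronic barrier met the barrier in free energy within 2.5 kcal/mol in at least four of five counted steps; the same serves for a further step of the class. 77.8 kcal/mol less 4.9 kcal/mol leaves 72.9 kcal/mol; computed: 74.0 kcal/mol; the gap, 1.1 kcal/mol, lies inside the margin.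

How often such an estimate holds was counted on some computed cases of the class; for further cases it may hold less often.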